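`CC[CH2:8][C:9]1([Se@@:1](C)=[O:4])CCC1`

Start with what the drawing shows for certain. C9 is a member of a four-membered carbon ring and carries selenium, and Se1 bears a methyl group and the oxygen O4. Next to C9 stands C8, which carries an ethyl group and the hydrogen H8. The reaction as drawn is `CC[CH2:8][C:9]1([Se@@:1](C)=[O:4])CCC1>>CC[CH:8]=[C:9]1CCC1.C[Se:1][OH:4]`.

The step drawn here, read from left to right, is a selenoxide syn elimination.

What has to change? H8-C8 breaks, H8-O4 forms, C9-Se1 breaks, Se1-O4 drops to a single bond, and C8-C9 rises to a double bond.

How hard should that be? The forecaster reasoned that a quaternary ring carbon would weaken C9-Se1. That should bring the barrier below that of a simple secondary alkyl selenoxide. And where should the step end? The forecaster judged that the bonds lost and the bonds gained would roughly cancel. Freeing the quaternary centre should help. The exocyclic double bond on the four-membered ring should offset that in part. It expected the products to end below the reactant.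

Before trusting any of this, one must fix what a barrier means here. The setting, unless another is named: electronic energy, ωB97M-V/def2-TZVP//B3LYP-D3(BJ)/def2-SVP, the gas phase, with a barrier measured from the reactant at its lowest located minimum. On that footing the saddle point shows a barrier that comes to 28.6 kcal/mol in electronic energy above the reactant at its lowest located minimum at ωB97M-V/def2-TZVP//B3LYP-D3(BJ)/def2-SVP in the gas phase. The blind forecast of 20.0 kcal/mol for the barrier in electronic energy above the reactant at its lowest located minimum at ωB97M-V/def2-TZVP//B3LYP-D3(BJ)/def2-SVP in the gas phase came out 8.6 kcal/mol too low.

Is that the one figure worth quoting? Ask what each further kind of energy brings. With zero-point energy the saddle point shows a barrier that comes to 24.9 kcal/mol in electronic energy with zero-point energy above the reactant at its lowest located minimum at ωB97M-V/def2-TZVP//B3LYP-D3(BJ)/def2-SVP in the gas phase. Enthalpy gives a barrier that comes to 24.8 kcal/mol in enthalpy above the reactant at its lowest located minimum at ωB97M-V/def2-TZVP//B3LYP-D3(BJ)/def2-SVP in the gas phase. Harmonic free energy offers a barrier that comes to 24.9 kcal/mol in free energy (harmonic, 1 atm) above the reactant at its lowest located minimum at ωB97M-V/def2-TZVP//B3LYP-D3(BJ)/def2-SVP in the gas phase.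

Soft vibrations need a closer look. The treatment of low modes after Grimme gives each vibration an entropy between that of a harmonic oscillator and that of a free rotor, the softer the vibration the closer to the rotor, and it leaves zero-point energy and enthalpy harmonic. That treatment yields a barrier that comes to 25.0 kcal/mol in free energy (low modes after Grimme, 1 atm) above the reactant at its lowest located minimum at ωB97M-V/def2-TZVP//B3LYP-D3(BJ)/def2-SVP in the gas phase.

What of the standard state? Its change brings a barrier that comes to 24.9 kcal/mol in free energy (harmonic, 1 M) above the reactant at its lowest located minimum at ωB97M-V/def2-TZVP//B3LYP-D3(BJ)/def2-SVP in the gas phase. The low-mode treatment then has a barrier that comes to 25.0 kcal/mol in free energy (low modes after Grimme, 1 M) above the reactant at its lowest located minimum at ωB97M-V/def2-TZVP//B3LYP-D3(BJ)/def2-SVP in the gas phase.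

One question remains on the barrier: from where is it counted? So far every count began at the reactant at its lowest located minimum. The path has a starting point of its own, and from there the calculation has a barrier that comes to 26.4 kcal/mol in electronic energy above the minimum at the reactant end of the path at ωB97M-V/def2-TZVP//B3LYP-D3(BJ)/def2-SVP in the gas phase.

Now the far end of the step. The step ends with a 4.7 kcal/mol reaction energy in electronic energy between the separate, relaxed molecules of the two sides at ωB97M-V/def2-TZVP//B3LYP-D3(BJ)/def2-SVP in the gas phase. The blind forecast of -5.0 kcal/mol for the reaction energy in electronic energy between the separate, relaxed molecules of the two sides at ωB97M-V/def2-TZVP//B3LYP-D3(BJ)/def2-SVP in the gas phase came out 9.7 kcal/mol too low.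

Does the path tell the same thing? The path shows a -4.8 kcal/mol reaction energy in electronic energy between the minima at the two ends of the path at ωB97M-V/def2-TZVP//B3LYP-D3(BJ)/def2-SVP in the gas phase. A second level shows a -8.6 kcal/mol reaction energy in electronic energy between the minima at the two ends of the path at B3LYP-D3(BJ)/def2-SVP in the gas phase.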